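Which bonds have to be made and broken in `C[S@@:6](=[O:2])[C@:1](C)(c1ccccc1)[CH3:9]>>C[S:6][OH:2].C[C:1](c1ccccc1)=[CH2:9]`, and how firmly can I state the barrier of a step like this one?

The step drawn here, read from left to right, is a sulfoxide syn elimination.

H9-O2 is the bond to make, and two bonds break: H9-C9 and C1-S6. The reactant `C[S@@](=O)C(C)(C)c1ccccc1` is a sulfoxide. S6 carries a methyl group and O2, drawn with a double bond, and its third substituent is C1. S6 is drawn as a stereocentre. C1 is a quaternary carbon: it bears a phenyl ring, a methyl group and a second methyl carbon, C9, and H9 is one of the three hydrogens on C9. H9 has to reach O2 from C9, and the chain of atoms between them runs through C1 and S6.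

Two molecules come out. One is the sulfenic acid `C[S:6][OH:2]`, in which O2 now bears the former H9 and is joined to S6 by a single bond. The other is the alkene `[CH2:9]=[C:1](C)c1ccccc1`: C9-C1 rises to a double bond, and C9 is now a methylene end.

On geometries from B3LYP-D3(BJ)/def2-SVP throughout: electronic energies in the gas phase, with barriers from the reactant at its lowest located minimum.

From B3LYP/def2-SVP to B3LYP-D3(BJ)/def2-SVP this step's barrier goes from 19.1 kcal/mol to 19.6 kcal/mol: by +0.5 kcal/mol.

Of its class 65 steps are computed alike: for them that move has a median of +0.7 kcal/mol, and eight of ten lie between -0.3 kcal/mol and +1.4 kcal/mol: this step lies inside that span.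

A median move of +0.7 kcal/mol is less than the scatter around it: the allowance counts for more than the median; for a next step of this class computed alike, add the class's median to its barrier at B3LYP/def2-SVP and allow 1.0 kcal/mol either way for the barrier at B3LYP-D3(BJ)/def2-SVP: of the steps counted, eight of ten or more bear that out.

If nothing is added, this step's barrier at B3LYP/def2-SVP is 0.5 kcal/mol off the one at B3LYP-D3(BJ)/def2-SVP; with the median added the sum reads 19.8 kcal/mol and misses by 0.2 kcal/mol: within the allowance.

This step belongs to the 65 steps counted. This step's barrier is better taken from ωB97M-V/def2-TZVP, which on the same geometries gives 34.3 kcal/mol.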